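Let us put the reaction on the board: `[CH2:9]=[CH2:8].N#Cc1ccc([C:2](=[O:10])[O:5][OH:1])cc1>>[CH2:9]1[CH2:8][O:1]1.N#Cc1ccc([C:2]([OH:10])=[O:5])cc1`. On the ethylene side, C8 and C9 carry only hydrogens. On the peroxyacid side, the terminal oxygen O1 holds H1 and is joined to O5, and O5 is joined to the carbonyl carbon C2, which also bears O10. As drawn, C9-O1, C8-O1 and H1-O10 form, while O1-H1 and O1-O5 break. Across the reaction O5-C2 rises to a double bond, and C2-O10 and C8-C9 each drop to a single bond.

The aryl group sits on C2, and the one change lies in that ring. The group para to C2 is cyano in the drawing above. The other member carries a methoxy group there: `COc1ccc([C:2](=[O:10])[O:5][OH:1])cc1`. The varied group itself touches none of the reacting atoms; it is joined to them only through the ring and C2.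

What should that do? The forecaster pictured the alkene as the nucleophile and the peroxyacid as the electrophile. It reasoned that negative charge would gather on the departing carboxylate. The forecaster expected a para cyano group to stabilize that charge and to sharpen the electrophilicity of O1. A para methoxy group should do the opposite. The forecaster concluded that the 4-cyanophenyl member would have the lower barrier. It expected the effect to be damped on its way through the ring and C2. The forecaster judged the size of the gap from that damping.

Now the energies. What follows is electronic energy at ωB97M-V/def2-TZVP on geometries from B3LYP-D3(BJ)/def2-SVP in the gas phase, with each barrier counted from the separated molecules, wherever nothing else is named. The blind forecast that the 4-cyanophenyl member would have the lower barrier holds: the barrier in electronic energy above the separated molecules at ωB97M-V/def2-TZVP//B3LYP-D3(BJ)/def2-SVP in the gas phase for the 4-cyanophenyl member, 23.4 kcal/mol, is lower than that for the 4-methoxyphenyl member, 25.9 kcal/mol. On the size of the gap, the blind forecast of 1.5 kcal/mol for the gap by which the 4-cyanophenyl member would lie below the other, both barriers taken in electronic energy above the separated molecules at ωB97M-V/def2-TZVP//B3LYP-D3(BJ)/def2-SVP in the gas phase, came out 1.0 kcal/mol too small, which counts as a hit. The barrier in electronic energy above the separated molecules at ωB97M-V/def2-TZVP//B3LYP-D3(BJ)/def2-SVP in the gas phase of the 4-cyanophenyl member lies 2.5 kcal/mol below that of the 4-methoxyphenyl member.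

Now to the saddle points themselves. Bond orders are Wiberg bond orders in the IAO basis, at B3LYP-D3(BJ)/def2-SVP. The transition state is early in both members.

The varied ring hangs on C2, and C2 bears O10. The bond to ask about now is H1-O10. Here H1-O10 at the transition state of the 4-cyanophenyl member, 1.61 Å, is longer than that bond at the transition state of the 4-methoxyphenyl member, 1.55 Å. Out at the alkene we take C8-O1: the calculation has C8-O1 measuring 2.06 Å at the transition state of the 4-cyanophenyl member and C8-O1 measuring 2.03 Å at the transition state of the 4-methoxyphenyl member. Over the remaining forming and breaking bonds, the two members are about the same in the C9-O1 distance, the O1-H1 distance, the O1-O5 distance, the mean share of their change in bond order that the several forming and breaking bonds have made and the synchronicity, all at the transition state.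

Then the two alkene carbons and the peroxide bond, member by member. C9-O1 and C8-O1 are about equally far along at the transition state of the 4-cyanophenyl member, and O1-O5 is further along than H1-O10 at the transition state of the 4-cyanophenyl member. C8-O1 and C9-O1 are about equally far along at the transition state of the 4-methoxyphenyl member, and O1-O5 is further along than H1-O10 at the transition state of the 4-methoxyphenyl member.

Where does the step end? The reaction energy in electronic energy between the separate, relaxed molecules of the two sides at ωB97M-V/def2-TZVP//B3LYP-D3(BJ)/def2-SVP in the gas phase for the 4-methoxyphenyl member, -48.2 kcal/mol, is higher than that for the 4-cyanophenyl member, -49.3 kcal/mol.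

One more look at the barriers closes the board: the barrier in electronic energy above the separated molecules at B3LYP-D3(BJ)/def2-SVP in the gas phase for the 4-cyanophenyl member, 13.6 kcal/mol, is lower than that for the 4-methoxyphenyl member, 16.0 kcal/mol.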